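`[CH2:7]=[O+:1][O-:5].CN(C)C(=O)[C:6](C)=[CH2:3]`

Start with the alkene partner: on C6 sit a methyl group and a dimethylcarbamoyl group, whose carbonyl carbon is bonded straight to C6, while C3, the other end of the double bond, is an unsubstituted methylene end. On the other partner, C7 is likewise an unsubstituted methylene end, double-bonded to O1, and O5 is the terminal oxygen, bonded to O1 alone. The whole step as drawn is `[CH2:7]=[O+:1][O-:5].CN(C)C(=O)[C:6](C)=[CH2:3]>>CN(C)C(=O)[C@:6]1(C)[O:5][O:1][CH2:7][CH2:3]1`. As drawn, from left to right, this step is a 1,3-dipolar cycloaddition of a carbonyl oxide to an alkene. On the left stand two molecules. The carbonyl oxide `[CH2:7]=[O+:1][O-:5]` is a chain of three heavy atoms with a formal plus on O1 and a formal minus on O5, neutral overall. The alkene `[CH2:3]=[C:6](C)C(=O)N(C)C` carries no formal charge. On the right stands one neutral molecule, `CN(C)C(=O)[C@@:6]1(C)[CH2:3][CH2:7][O:1][O:5]1`, built on a five-membered ring with two oxygens bonded to each other. Two bonds are new on the product side. C7-C3 forms, joining the two methylene ends, and O5-C6 forms, joining the terminal oxygen to the substituted alkene carbon. C7-O1 drops to a single bond, and C3-C6 drops to a single bond. The formal charges on O1 and O5 are gone on the product side. C6 is drawn as a stereocentre in the product, with one configuration shown. In this class two molecules become one; both reaction energies are differences between the separate, relaxed molecules of the two sides, product side less reactant side; the level is B3LYP-D3(BJ)/def2-SVP in the gas phase, for geometries and harmonic frequencies too; each species counts as an ideal gas at 1 atm, 298.15 K. The electronic reaction energy of this step, -69.6 kcal/mol, becomes -51.7 kcal/mol in free energy: the correction amounts to +17.9 kcal/mol. +14.0 kcal/mol is the entropy term by itself: two freely moving molecules have become one, which trades translation and rotation for vibration; the remaining +3.9 kcal/mol of the correction comes from zero-point energy and thermal enthalpy. Across all classes, over 22,021 computed steps in which two molecules become one (none larger than 28 non-hydrogen atoms), the middle one of the corrections is +18.1 kcal/mol; four in five stay between +16.1 kcal/mol and +19.7 kcal/mol; so a step of no known class is estimated by its electronic reaction energy plus 18.1 kcal/mol, with 2.0 kcal/mol as the margin. That margin comes from the classes counted, most of them cycloadditions, and does not hold for every class: many steps that join two molecules add only about 15 kcal/mol. For the 241 steps counted in this class alone the correction has a median of +17.9 kcal/mol and spans +17.2 kcal/mol to +18.6 kcal/mol in four cases of five; this step lies inside that range. Knowing the class sharpens the estimate: add 17.9 kcal/mol to the electronic reaction energy of a further step to reach the one in free energy, margin 0.7 kcal/mol, as far as that range reaches from the median; it is the correction's spread that the margin measures: how accurate the reaction energy is at this level is another matter. Worked on this step, the rule by the count of molecules gives -51.5 kcal/mol; computed: -51.7 kcal/mol; 0.2 kcal/mol apart, inside the count's margin of 2.0 kcal/mol. With the class's median, -69.6 kcal/mol plus 17.9 kcal/mol, the estimate for this step, -51.7 kcal/mol, meets the computed value to the tenth; the nearer estimate is the class's.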